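As drawn, `CO[C:1](=[CH2:6])[O:4][CH2:7][C:3](C(=O)N(C)C)=[CH2:2]` carries a dimethylcarbamoyl group on C3, and `CO[C:1]([O:4][CH2:7][C:3](NC(C)=O)=[CH2:2])=[CH2:6]` carries an acetamido group on that atom. The dimethylcarbamoyl group is attached through its carbonyl carbon, the acetamido group through its nitrogen. The rest is shared: C1 bears a methoxy group and O4 and is double-bonded to C6, O4 is joined to C7, C7 is joined to C3, and C3 is double-bonded to C2. The two reactions are `CO[C:1](=[CH2:6])[O:4][CH2:7][C:3](C(=O)N(C)C)=[CH2:2]>>CO[C:1]([CH2:6][CH2:2][C:3](C(=O)N(C)C)=[CH2:7])=[O:4]` and `CO[C:1]([O:4][CH2:7][C:3](NC(C)=O)=[CH2:2])=[CH2:6]>>CO[C:1](=[O:4])[CH2:6][CH2:2][C:3](NC(C)=O)=[CH2:7]`. C6-C2 forms and O4-C7 breaks in the same step, and the reacting atoms form a ring of six atoms. Along the path, C1-O4 and C7-C3 rise to double bonds, while C6-C1 and C3-C2 drop to single bonds. C3 is in neither the forming nor the breaking bond, but it stands next to C2, which gains a bond, and next to C7, which loses one.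

The forecaster reasoned that the two oxygens on C1 should make C6 strongly nucleophilic. The forecaster reasoned that the dimethylcarbamoyl group would turn C2 into the electrophilic end of a conjugated acceptor, and that attack by C6 would resemble a conjugate addition. The forecaster argued that the acetamido nitrogen would push electron density onto C2, and that bond formation with C6 would then be mismatched. It reasoned that the same nitrogen could offset part of this by supporting positive character at C3. It expected the effect of the dimethylcarbamoyl group to count for more. The forecaster expected the dimethylcarbamoyl member to have the lower barrier, and it guessed a definite size for the gap.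

What follows is electronic energy at ωB97M-V/def2-TZVP on geometries from B3LYP-D3(BJ)/def2-SVP in the gas phase wherever nothing else is named, with each barrier counted from the reactant at its lowest located minimum. The members are compared by their boat transition states, and the chair ones are left out. The blind forecast that the dimethylcarbamoyl member would have the lower barrier holds: the barrier in electronic energy above the reactant at its lowest located minimum at ωB97M-V/def2-TZVP//B3LYP-D3(BJ)/def2-SVP in the gas phase for the dimethylcarbamoyl member, 24.3 kcal/mol, is lower than that for the acetamido member, 29.9 kcal/mol. As for the size of the gap, the blind forecast of 2.0 kcal/mol for the gap by which the dimethylcarbamoyl member would lie below the other, both barriers taken in electronic energy above the reactant at its lowest located minimum at ωB97M-V/def2-TZVP//B3LYP-D3(BJ)/def2-SVP in the gas phase, came out 3.6 kcal/mol too small. In the calculation, the barrier in electronic energy above the reactant at its lowest located minimum at ωB97M-V/def2-TZVP//B3LYP-D3(BJ)/def2-SVP in the gas phase of the acetamido member lies 5.6 kcal/mol above that of the dimethylcarbamoyl member.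

The group on C3 stands next to C2, the atom that gains the new bond. The bond to ask about next is C6-C2. In the optimised structures, C6-C2 at the transition state of the dimethylcarbamoyl member, 2.25 Å, is shorter than that bond at the transition state of the acetamido member, 2.52 Å. Bond orders are Wiberg bond orders in the IAO basis, at B3LYP-D3(BJ)/def2-SVP. In terms of bond order, the share of its change in bond order that C6-C2 has made at the transition state of the acetamido member, 25%, is smaller than that at the transition state of the dimethylcarbamoyl member, 37%.

Then comes O4-C7, whose carbon C7 is the other neighbour of C3. For this bond the computed geometries give the following contrast: O4-C7 at the transition state of the dimethylcarbamoyl member, 1.69 Å, is shorter than that bond at the transition state of the acetamido member, 1.88 Å. Its bond order tells of the same two structures that the share of its change in bond order that O4-C7 has made at the transition state of the acetamido member, 50%, is larger than that at the transition state of the dimethylcarbamoyl member, 35%.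

Within each member, at the transition state of the dimethylcarbamoyl member, C6-C2 and O4-C7 are about equally far along, while O4-C7 is further along than C6-C2 at the transition state of the acetamido member. On the position along the path, the transition state is early in both members. For the step as a whole, the reaction energy in electronic energy between the separate, relaxed molecules of the two sides at ωB97M-V/def2-TZVP//B3LYP-D3(BJ)/def2-SVP in the gas phase for the dimethylcarbamoyl member, -39.1 kcal/mol, and that for the acetamido member, -39.5 kcal/mol, are about the same. The barrier in electronic energy above the reactant at its lowest located minimum at B3LYP-D3(BJ)/def2-SVP in the gas phase for the dimethylcarbamoyl member, 18.5 kcal/mol, is lower than that for the acetamido member, 23.6 kcal/mol.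

Does the O4-C7 distance at the transition state go along with the barrier in this pair?

In this pair the lower barrier in electronic energy above the reactant at its lowest located minimum at ωB97M-V/def2-TZVP//B3LYP-D3(BJ)/def2-SVP in the gas phase goes with the shorter O4-C7 distance at the transition state.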